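I start with the drawing: `O[C@@H]1[C@@H](O)[C@H](Oc2c3ccccc3[nH]c2/[CH:1]=[CH:3]/C(OC)=O)O[C@H](CO)[C@H]1O.[cH:4]1[cH:7][cH:8][cH:5]o1>>c12ccccc2c(O[C@H]2[C@H](O)[C@H]([C@H](O)[C@H](O2)CO)O)c([nH]1)[C@@H:1]1[C@@H:3](C(=O)OC)[C@H:4]2[CH:7]=[CH:8][C@@H:5]1O2`. On the substrate, C3 and C1 are the alkene carbons, and each carries one hydrogen. C3 bears the methyl ester. C1 bears an indole ring, attached at the carbon next to the ring N-H. The neighbouring indole carbon carries an oxygen, and that oxygen links to a sugar ring. The furan is plainer. C4 and C5 are both bonded to the ring oxygen, C7 sits next to C4, C8 sits next to C5, and all four carbons carry only hydrogen.

Now I match atoms across the arrow. C1-C5 forms. C3-C4 forms. C3-C1 falls to a single bond. C5-C8 and C7-C4 drop to single bonds, and C8-C7 becomes a double bond. In the product the furan oxygen bridges C4 and C5. Read left to right, the step is a Diels-Alder reaction. The neural network potential OrbMol v2 gave the coordinates and energies. The potential imitates ωB97M-V/def2-TZVPD. Geometries and energies both include a correction from a small network trained on like steps at the potential's target DFT level.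

The ends of the alkene carry different groups, the ester on C3 and the indole on C1. Do C1-C5 and C3-C4 differ in length at the transition state? C1-C5 at the saddle point, 2.11 Å, and C3-C4, 2.11 Å, are about the same. I set beside this C1-C5 at 1.57 Å at the product end of the path and C3-C4 at 1.55 Å at the path's product end.

Lengths alone leave the bonding open, so I turn to that now: Wiberg bond orders and charges were taken from GFN2-xTB. What do the new bonds look like at the saddle point? The calculation finds a bond order of 0.35 for C1-C5 at the saddle and a bond order of 0.35 for C3-C4. And the alkene of the substrate? It stands at a bond order of 1.39 for C3-C1. Next I check the furan ring, where I find a bond order of 1.32 for C5-C8, a bond order of 1.55 for C8-C7 and a bond order of 1.30 for C7-C4.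

Which partner supplies electrons? The furan has given up electron density at the saddle point, and the substrate has taken up electron density at the transition state.

That settles the structure of the saddle point for me. I come to the energy, and gas-phase electronic energy is meant, measured from the partners' complex. How high is the climb? The calculation shows a 26.4 kcal/mol barrier. And what is the balance of the whole step? I write down a -4.2 kcal/mol reaction energy, from start to end of the path. Just one starting arrangement and conformer of the partners was followed. The carbonyl group on the alkene lies under the diene (endo), and the other approach is not told here.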